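In `c1cc(Nc2[c:4]([O-:8])nccn2)ccc1-c1ccc(cc1)F.[Cl:7][CH2:6]C(NC)=O>>N(C)C(=O)[CH2:6][O:8][c:4]1nccnc1Nc1ccc(-c2ccc(cc2)F)cc1.[Cl-:7]`, what does the transition state look like, and how high does the barrier lie?

Look first at what the drawing holds. In the substrate, O8 bears the negative charge and sits on C4, a ring carbon. One neighbour of C4 is a ring nitrogen, and the other is the ring carbon that carries the arylamino group. In the chloroacetamide, C6 is a methylene carbon that bears Cl7 and the carbonyl carbon of the methylamide group.

The change drawn is a halide displacement at carbon by an aryloxide.

O8-C6 forms and C6-Cl7 breaks. In the product O8 joins C4 to C6, and Cl7 is chloride.

What might one expect from these structures alone? The forecaster reasoned that the neighbouring carbonyl group should activate C6. It also reasoned that the ring should spread the charge on O8 and make the nucleophile weaker. The forecaster argued that counting free energy from separated molecules should add a penalty for joining two species. It expected a free-energy barrier set mainly by that penalty. At the transition state it expected C6-Cl7 to be stretched and O8-C6 to be clearly longer than in the product.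

Now for the calculated structures. The chloroacetamide has a C6-Cl7 separation of 1.80 Å at the path's reactant end, and the product has O8-C6 measuring 1.43 Å at the path's end. The saddle point shows lengths of 1.96 Å for O8-C6 and 2.29 Å for C6-Cl7 at the saddle point.

The forecast of 2.00 Å for O8-C6 is 0.04 Å longer than the calculated value.

The forecast of 2.15 Å for C6-Cl7 is 0.14 Å shorter than the calculated value.

Next, the bonding at that point. GFN2-xTB provided both the charges and the Wiberg bond orders. The calculation finds an O8-C6 bond order of 0.37 at the saddle point beside a C6-Cl7 bond order of 0.44. The bond from O8 to the ring has an O8-C4 bond order of 1.28, and the three reacting atoms O8, C6 and Cl7 form an angle O8-C6-Cl7 of 177° in the transition state.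

Which partner gives electrons? The substrate has given up charge at the transition state, and the chloroacetamide has taken up charge at the transition state.

How high, then, is the step? The zero is the isolated molecules, with gas-phase free energy (298 K and 1 atm, low modes treated after Grimme), save where noted. Both energies and geometries stem from a neural network potential named OrbMol v2. The climb comes out as a barrier of 17.8 kcal/mol. The path began from a single starting conformer.

The blind guess of 11.0 kcal/mol for the barrier lies 6.8 kcal/mol under the calculated value.

And where does the step finish? The calculation gives a reaction energy of 12.2 kcal/mol, between the separate, relaxed molecules of both sides. The potential was trained to match ωB97M-V in def2-TZVPD. The uphill reaction energy belongs to the gas phase, where nothing solvates the small halide ion; in a polar solvent such an alkylation as a rule runs downhill.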